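Look at the two molecules as drawn before anything else. The diene `Cl/[CH:2]=[CH:3]/[CH:9]=[CH2:7]` is a chain of four carbons, C2, C3, C9 and C7. What sits on its ends? C2 carries the chlorine, and C7 is a plain methylene end. The partner `O=C1C=CC(=O)[CH:6]=[C:8]1F` is a six-membered ring with two carbonyl groups opposite each other and two carbon-carbon double bonds between them. One of these double bonds is C6-C8. C8 carries the fluorine and C6 carries a hydrogen, and each of the two is attached to a carbonyl carbon.

Now read the product, `O=C1C=CC(=O)[C@@H:6]2[CH2:7][CH:9]=[CH:3][C@H:2](Cl)[C@:8]12F`, against these. Which bonds are new? C7-C6 forms and C2-C8 forms, so the chlorine-bearing carbon ends up joined to the fluorine-bearing carbon, and the methylene end joins C6. Inside the diene, C7-C9 drops to a single bond, C3-C2 drops to a single bond, and C9-C3 rises to a double bond. In the ring partner, C6-C8 drops to a single bond. At the saddle point the reacting atoms form a ring of six atoms, and its shape is endo.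

You now have the step. The saddle point and the minima on both sides of it were optimised at B3LYP-D3(BJ)/def2-SVP, and every other level you will meet is a single point on those geometries. So ask yourself two things. How high is the barrier at the geometry's own level? And how far apart are the numbers that the other levels give for this same saddle point?

A word on bookkeeping before any energy: what follows is electronic energy at B3LYP-D3(BJ)/def2-SVP in the gas phase wherever nothing else is named, with each barrier counted from the separated molecules.

Take the barriers one level after another, the same functional with the other basis set next, then the remaining names; on the geometries optimised at B3LYP-D3(BJ)/def2-SVP, the saddle point's and those of the minima on both sides, the barrier in electronic energy above the separated molecules in the gas phase comes to 8.4 kcal/mol at B3LYP-D3(BJ)/def2-SVP, 8.7 kcal/mol at B3LYP-D3(BJ)/6-31G(d), 12.0 kcal/mol at M06-2X/6-31G(d), 16.0 kcal/mol at ωB97M-V/def2-TZVP and 17.6 kcal/mol at ωB97X-D/def2-TZVP.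

What about the reaction energies? At the geometry's own level you get a reaction energy in electronic energy between the separate, relaxed molecules of the two sides at B3LYP-D3(BJ)/def2-SVP in the gas phase that comes to -42.5 kcal/mol. The single point with the other basis set yields a reaction energy in electronic energy between the separate, relaxed molecules of the two sides at B3LYP-D3(BJ)/6-31G(d)//B3LYP-D3(BJ)/def2-SVP in the gas phase that comes to -40.4 kcal/mol. Next in line stands a reaction energy in electronic energy between the separate, relaxed molecules of the two sides at M06-2X/6-31G(d)//B3LYP-D3(BJ)/def2-SVP in the gas phase that comes to -46.4 kcal/mol. Then there is a reaction energy in electronic energy between the separate, relaxed molecules of the two sides at ωB97M-V/def2-TZVP//B3LYP-D3(BJ)/def2-SVP in the gas phase that comes to -43.4 kcal/mol. The list closes with a reaction energy in electronic energy between the separate, relaxed molecules of the two sides at ωB97X-D/def2-TZVP//B3LYP-D3(BJ)/def2-SVP in the gas phase that comes to -39.4 kcal/mol.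

Now the shifts of the barrier against the geometry's own level, in that same order. In electronic energy in the gas phase, the change from B3LYP-D3(BJ)/def2-SVP to B3LYP-D3(BJ)/6-31G(d)//B3LYP-D3(BJ)/def2-SVP moves the barrier, counted from the separated molecules, by 0.4 kcal/mol, which counts as about the same. In electronic energy in the gas phase, the change from B3LYP-D3(BJ)/def2-SVP to M06-2X/6-31G(d)//B3LYP-D3(BJ)/def2-SVP raises the barrier, counted from the separated molecules, by 3.6 kcal/mol. In electronic energy in the gas phase, the change from B3LYP-D3(BJ)/def2-SVP to ωB97M-V/def2-TZVP//B3LYP-D3(BJ)/def2-SVP raises the barrier, counted from the separated molecules, by 7.6 kcal/mol. In electronic energy in the gas phase, the change from B3LYP-D3(BJ)/def2-SVP to ωB97X-D/def2-TZVP//B3LYP-D3(BJ)/def2-SVP raises the barrier, counted from the separated molecules, by 9.2 kcal/mol.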